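`C[C@@:2]12[C@H]([N+](=O)[O-])[C@@H](C(F)(F)F)[C@@H:1]([CH:9]=[N:5]1)[N:8]=[N:6]2`

Two bonds have to be broken, C2-N6 and N8-C1, and no bond has to be made between atoms that stand apart in the reactant, in the reaction `C[C@@:2]12[C@H]([N+](=O)[O-])[C@@H](C(F)(F)F)[C@@H:1]([CH:9]=[N:5]1)[N:8]=[N:6]2>>C[C:2]1=[N:5][CH:9]=[CH:1][C@H](C(F)(F)F)[C@H]1[N+](=O)[O-].[N:8]#[N:6]`. The step drawn here, read from left to right, is a retro-Diels-Alder loss of dinitrogen from the bicyclic adduct of an azine and an alkene. The reactant `C[C@@:2]12[N:5]=[CH:9][C@@H:1]([N:8]=[N:6]1)[C@H](C(F)(F)F)[C@H]2[N+](=O)[O-]` is a bicycle with C1 and C2 as its bridgeheads, joined by three bridges of two atoms each. One bridge is the nitrogen pair N6 and N8, held by a double bond, with N6 on C2 and N8 on C1. Another bridge is the pair C9 and N5, also held by a double bond, with N5 on C2 and C9 on C1; C9 carries a hydrogen. The remaining bridge is a pair of saturated carbons, each with a hydrogen: the one on C2 bears the nitro group, and the one on C1 bears the trifluoromethyl group. C2 also bears the methyl group, and C1 a hydrogen. Loss of C2-N6 and N8-C1 sets N6 and N8 free as dinitrogen `[N:8]#[N:6]`, in which N6-N8 is a triple bond. What is left is the six-membered ring `C[C:2]1=[N:5][CH:9]=[CH:1][C@H](C(F)(F)F)[C@H]1[N+](=O)[O-]`, with N5 as its one nitrogen. C2-N5 rises to a double bond, and C2 now bears the methyl group, N5 and the nitro-bearing carbon. C1-C9 rises to a double bond, and C9-N5 drops to a single bond. Gas phase, electronic energies, barriers from the reactant at its lowest located minimum; the geometries come from B3LYP-D3(BJ)/def2-SVP. 5.7 kcal/mol at B3LYP/def2-SVP, 6.0 kcal/mol at B3LYP-D3(BJ)/def2-SVP: this step's barrier moves by +0.3 kcal/mol between the two. In its class, 376 steps computed alike, the same change comes to +0.3 kcal/mol in the median and to between +0.1 kcal/mol and +0.6 kcal/mol in eight of ten: this step lies inside that span. In the median the class hardly moves, by +0.3 kcal/mol: what matters is the allowance; for a next step computed alike expect the barrier at B3LYP-D3(BJ)/def2-SVP within 0.3 kcal/mol of its barrier at B3LYP/def2-SVP plus the class's median: eight of ten or more of the counted steps lay inside. With nothing added this step's barriers at B3LYP/def2-SVP and at B3LYP-D3(BJ)/def2-SVP lie 0.3 kcal/mol apart; the class's median added gives a sum of 6.0 kcal/mol, 0.0 kcal/mol away: within the allowance. This step belongs to the 376 steps counted.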